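Start with the bonds that have to be made and broken, and read them off the drawn reaction: `C[C:3](/[CH:6]=[N:5]/c1ccc(-c2ccco2)cc1)=[N+:4]=[N-:2]>>C[c:3]1[cH:6][n:5](-c2ccc(-c3ccco3)cc2)[n:2][n:4]1`. As drawn, from left to right, this step is a ring closure of an alpha-diazoimine to a 1,2,3-triazole. Which bond has to be made? N5-N2, the one bond that forms as drawn. Which has to be broken? None, as drawn. Now look at the reactant. You have an open chain of five heavy atoms: N2, N4, C3, C6, N5. At one end stands the diazo group: the terminal N2 carries a formal minus charge and is double-bonded to N4, and N4 carries a formal plus charge and is double-bonded to C3. C3 bears a methyl group and a single bond to C6. C6 bears one hydrogen and a double bond to N5, the imine nitrogen. What sits on N5? A phenyl ring, and the para position of that ring bears a furan ring, joined through the carbon next to its oxygen. Now join the two ends of the chain. N5-N2 closes a five-membered ring, C6-C3 rises to a double bond, and N5-C6 and C3-N4 each drop to a single bond. Both formal charges are gone from the drawing. What does the new ring carry? N5 bears the aryl group, C3 the methyl group and C6 the hydrogen, while N2 and N4 bear ring bonds alone. In this class one molecule passes through the saddle point; level, geometries and harmonic frequencies: B3LYP-D3(BJ)/def2-SVP, gas phase; both barriers count from the minimum at the reactant end of the path. The zero-point energy is the vibrational energy left at absolute zero; the saddle point's share less the starting point's is added to the electronic barrier. This step's barrier: 6.6 kcal/mol in electronic energy, 6.4 kcal/mol with zero-point energy; the correction is -0.2 kcal/mol. The class is counted over 38 steps: their median correction is -0.2 kcal/mol, and four in five of them fall between -0.3 kcal/mol and -0.1 kcal/mol; the step told here lies inside that range. To estimate a further step of this class, take 0.2 kcal/mol off its electronic barrier and expect to be within 0.1 kcal/mol, as for at least four in five counted steps. On this step the rule predicts 6.4 kcal/mol, the calculation finds 6.4 kcal/mol, 0.0 kcal/mol away, inside the margin.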